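The bonds to make and break in `C=[C:3]([N:4](C)[NH2:6])[CH2:7]C>>C[CH3:7].[H]/[N:6]=[N+:4](/C)[C-:3]=C` are these: C7-H6 forms, C7-C3 breaks, N6-H6 breaks, and N4-N6 rises to a double bond. A carbon-hydrogen bond forms, a carbon-carbon bond breaks, a hydrogen-nitrogen bond breaks and a nitrogen-nitrogen single bond becomes a double bond: this pattern the step shares with the other members of its class, steps that start from one molecule, all from a public data set, all recomputed at one level. The class takes in which changing bonds share an atom and leaves out all else in a structure; in size the members go up to 10 non-hydrogen atoms. The reactant, `C=[C:3]([CH2:7]C)[N:4](C)[NH2:6]`, is a single neutral molecule, a hydrazine with all its carbon substituents on N4 and none on N6. N4 bears a methyl group, N6 and the alkene carbon C3. N6 is a terminal amino nitrogen with two hydrogens, and H6 is one of them. C3 bears a terminal methylene through its double bond and, through a single bond, the ethyl group whose methylene carbon is C7. As drawn, the reacting atoms lie in one unbranched chain, running C7, C3, N4, N6, H6, and the new bond joins the two ends of that chain. The product side holds two molecules. One is ethane, `C[CH3:7]`, in which C7 bears the former H6 where it bore C3 in the reactant. The other, `[H]/[N:6]=[N+:4](/C)[C-:3]=C`, has the nitrogen-nitrogen double bond as its new feature. In it N4 carries a formal positive charge and N6 bears one hydrogen. C3 is bound to N4 and the terminal methylene alone, has no hydrogen and carries a formal negative charge. In this class one molecule passes through the saddle point; level, geometries and harmonic frequencies: B3LYP-D3(BJ)/def2-SVP; an ideal gas, 298.15 K, 1 atm; barriers count from the minimum at the reactant end of the path. The Gibbs free energy of activation is the electronic barrier plus the changes in zero-point energy and thermal enthalpy, plus the entropy term, which is minus the temperature times the change in entropy. This step's barrier goes from 85.9 kcal/mol in electronic energy to 79.6 kcal/mol in free energy: by -6.3 kcal/mol. By itself the entropy term is -1.1 kcal/mol: on one molecule's way to the saddle point, translation and nearly all rotation stay as they were. Over 51 counted steps of the class: a median correction of -5.5 kcal/mol, -6.5 kcal/mol to -4.6 kcal/mol for four in five; this step's correction lies inside that range. For a further step of the class: its electronic barrier less 5.5 kcal/mol, margin 1.0 kcal/mol: enough in at least four of five counted steps. Applied here the rule yields 80.4 kcal/mol, the calculation 79.6 kcal/mol; that leaves 0.8 kcal/mol, which is inside the margin.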